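Question: for the step `Cc1ccc([C:3]#[C:9][CH2:6][N+:5](C)(C)[O-:4])cc1>>Cc1ccc([C:3](=[C:9]=[CH2:6])[O:4][N:5](C)C)cc1`, which bonds change, how high is its barrier, and what margin applies to a further step of its class?

C3-O4 has to be made and C6-N5 has to be broken. As drawn, from left to right, this step is a [2,3] shift of propargylamine N-oxides to O-allenyl hydroxylamines.

The reactant `Cc1ccc([C:3]#[C:9][CH2:6][N+:5](C)(C)[O-:4])cc1` is a neutral molecule with two formal charges. N5 is a positive, quaternary nitrogen bearing two methyl groups, the methylene carbon C6 and the oxygen O4, and O4 carries the negative charge. C6 is joined to C9, and C9 is joined by a triple bond to C3. C3 carries a benzene ring with a methyl group at its para position. The chain O4, N5, C6, C9, C3 links the two atoms of the bond to be made.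

In the product `[CH2:6]=[C:9]=[C:3]([O:4][N:5](C)C)c1ccc(C)cc1`, C3-C9 drops from a triple to a double bond and C9-C6 rises to a double bond, which makes an allene with C6 as its terminal methylene. C3 now bears the benzene ring and O4, and O4 stands between C3 and N5. N5 is a neutral nitrogen bearing O4 and the two methyl groups, and both formal charges are gone.

In the steps of this class one molecule passes through the saddle point; either barrier is a height above the reactant at its lowest located minimum; energies, harmonic frequencies and geometries are from B3LYP-D3(BJ)/def2-SVP, the gas ideal, 1 atm, 298.15 K. A Gibbs free energy of activation adds to the electronic barrier the changes in zero-point energy, thermal enthalpy and, times minus the temperature, entropy. In free energy the barrier of this step reads 12.7 kcal/mol, in electronic energy 13.5 kcal/mol: they differ by the correction, -0.8 kcal/mol. Counted over 36 of the class's steps, the correction has a median of -1.8 kcal/mol; the middle four fifths reach from -2.1 kcal/mol to -0.8 kcal/mol; the step told here lies at the upper end of that range. The rule to carry over: electronic barrier less 1.8 kcal/mol gives the barrier in free energy, within 1.0 kcal/mol for at least four in five counted steps. 13.5 kcal/mol less 1.8 kcal/mol leaves 11.7 kcal/mol; computed: 12.7 kcal/mol; the gap, 1.0 kcal/mol, lies inside the margin. With the geometries unchanged, a better level, ωB97M-V/def2-TZVP, gives this step an electronic barrier of 23.5 kcal/mol.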